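`CC(C)/[CH:5]=[S+:2]/[O-:3].C[C:1](C)=[CH2:7]`

The bonds of this step change in a ring of five reacting atoms at the saddle point, C5, S2, O3, C7 and C1, and the reaction as drawn is `CC(C)/[CH:5]=[S+:2]/[O-:3].C[C:1](C)=[CH2:7]>>CC(C)[C@H:5]1[S:2][O:3][CH2:7][C:1]1(C)C`.

As drawn, from left to right, this step is a 1,3-dipolar cycloaddition of a sulfine (a thiocarbonyl oxide) to an alkene. This sulfine has two forms, and this step starts from the one with the larger group on carbon across from the oxygen; its barrier and reaction energy count from that form alone.

The sulfine is `CC(C)/[CH:5]=[S+:2]/[O-:3]`. Its carbon, C5, carries one hydrogen and an isopropyl group and is drawn double-bonded to S2. S2 bears the formal positive charge and a single bond to O3, and O3 bears the formal negative charge. The alkene is `[CH2:7]=[C:1](C)C`, and its two ends differ: C1 carries two methyl groups, while C7 is a methylene end with two hydrogens. Two bonds form between the molecules: C5-C1 forms, joining the sulfine carbon to the substituted alkene carbon, and O3-C7 forms, joining the oxygen to the methylene end. C5-S2 drops to a single bond, and C1-C7 drops to a single bond. The product `CC(C)[C@H:5]1[S:2][O:3][CH2:7][C:1]1(C)C` is a neutral ring of five atoms. In it, C5 bears a hydrogen, the isopropyl group, S2 and C1, and is drawn as a stereocentre, and C1 is a quaternary carbon.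

Both barriers count from the separated molecules, at B3LYP-D3(BJ)/def2-SVP, with geometries and harmonic frequencies of that level, as ideal gases at 298.15 K and 1 atm each; in this class two molecules meet at the saddle point. A free energy of activation holds more than the electronic barrier: the changes in zero-point energy and thermal enthalpy, and the entropy change times minus the temperature. The electronic barrier of this step, 12.9 kcal/mol, becomes 27.6 kcal/mol in free energy: the correction amounts to +14.7 kcal/mol. By itself the entropy term is +13.9 kcal/mol: two molecules that moved freely are one unit at the saddle point, and that motion is now vibration. 491 steps counted for the class: a median correction of +14.9 kcal/mol, four in five between +14.0 kcal/mol and +15.8 kcal/mol; this step's correction lies inside that range. The rule to carry over: electronic barrier plus 14.9 kcal/mol gives the barrier in free energy, within 0.9 kcal/mol for at least four in five counted steps. Tried on this step: 12.9 kcal/mol and 14.9 kcal/mol add up to 27.8 kcal/mol; the calculation gives 27.6 kcal/mol: 0.2 kcal/mol off, inside the margin. Oxidised sulfur needs a larger basis than def2-SVP. With the geometries unchanged, a better level, ωB97M-V/def2-TZVP, gives this step an electronic barrier of 24.4 kcal/mol.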